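At the reactant end of the path, before any bond has started to change, everything that takes part in this step lies within one neutral molecule, built on a five-membered ring of four nitrogen atoms and one carbon atom. The reaction as drawn is `C[n:4]1[n:2][n:3][c:9](-c2ccccc2-c2ccc(Cl)cc2)[n:7]1>>C[N-:4][N+:7]#[C:9]c1ccccc1-c1ccc(Cl)cc1.[N:2]#[N:3]`. As drawn, from left to right, this step is a loss of dinitrogen from a 2,5-disubstituted tetrazole to a nitrile imine.

Reading round the ring of the reactant, N4 is bonded to N2, N2 to N3, N3 to C9, C9 to N7, and N7 back to N4. Two substituents stand on this ring. N4 carries a methyl group, and C9 carries a phenyl ring. That phenyl ring bears a para-chlorophenyl group at the ortho position, on the ring carbon next to the one joined to C9. N2, N3 and N7 carry no substituent. On one way round the ring, the bare pair N2 and N3 lies between N4 and C9; on the other way round, N7 alone lies between them.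

The right-hand side of the reaction holds two molecules. N2 and N3 leave as dinitrogen, which contains neither substituent. The other molecule holds the remaining three ring atoms as an open chain: the methyl group on N4, then N7, then C9 with its aryl group. Two ring bonds break in this step, C9-N3 and N4-N2, and no bond forms between atoms that were apart in the reactant. Each of the two breaking bonds joins a substituted ring atom to a bare one: C9-N3 has the aryl-bearing carbon at one end, and N4-N2 has the methyl-bearing nitrogen at one end. The two bonds that stay in place but change as drawn are C9-N7, shown as a triple bond in the nitrile imine, and N2-N3, shown as a triple bond in dinitrogen. The nitrile imine is drawn with a formal negative charge on N4 and a formal positive charge on N7, whereas the tetrazole is drawn with no formal charges. The link between the two aryl rings and the carbon-chlorine bond appear unchanged on both sides of the reaction.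

A bond's progress is the share made of its change in Wiberg bond order from end to end of the path; the energies, electronic, in the gas phase, at B3LYP-D3(BJ)/def2-SVP, count from the minimum at the reactant end of the path. 42.0 kcal/mol is the barrier, +21.2 kcal/mol the reaction energy. The saddle point in numbers: C9-N3 1.81 Å (bond order 0.52) and N4-N2 2.14 Å (bond order 0.34). At the saddle point the two breaking bonds have come 68% of their way on the mean; its class, 256 steps computed alike, has a median of 68%, with eight of ten from 67% to 70%: this step lies at that median. Up to a reaction energy of +19.1 kcal/mol, their median, these steps make up the less uphill half, with saddle points at a median of 68%; the other half at 68%: within a point of each other: in this class the two halves do not part; this step is of the more uphill half. From class to class: of the 154 classes computed alike, the third whose median reaction energies are the most downhill (-108.0 kcal/mol to -35.0 kcal/mol) has its classes' saddle points at a median of 26%, the middle third 39%, the third at the uphill end (-10.0 kcal/mol to +38.3 kcal/mol) 51%; this step's class, at +19.1 kcal/mol, is of the last third; for related steps textbooks know this direction, the more downhill the earlier the saddle point, as the Hammond postulate. On a next step of this step's class allow for 2 points to either side of the class's median: eight of ten or more of its steps lie within that.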